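Seeing `c1(O)ccccc1-c1nnc(NCC([N:8](CC)CC)(C)C)cc1C.[CH3:2][Cl:6]>>c1(C)c(-c2ccccc2O)nnc(NCC(C)(C)[N+:8]([CH3:2])(CC)CC)c1.[Cl-:6]`, one would think first of two neutral partners that should become an ion pair. What happens here is a substitution of halide by a tertiary amine. The bonds that change are N8-C2, which forms, and C2-Cl6, which breaks.

The forecaster reasoned that only the attraction within the pair would pay for separating the charges. It concluded that the barrier should be high for that reason and that the transition state should be late. The forecaster pictured the methyl group as close to planar there, with the carbon-chlorine bond stretched. It also judged that the two ethyl groups and the tertiary alkyl carbon on N8 should push against the incoming methyl group and raise the barrier. The alkyl groups and the heteroaryl arm were expected to offer some help with the positive charge. The forecaster reasoned that the chloride would leave opposite N8 and that the amine and phenol hydrogens could give it only weak assistance. The two partners were expected to attract each other only weakly, and that attraction should do little for the height of the barrier. The forecaster concluded that the barrier should exceed that of a tertiary amine without such groups and should stay under that of ammonia. It expected the departing chloride to sit beyond a normal bond distance from C2. It argued that the same pushing should keep N8-C2 somewhat long for a late transition state.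

Energies and structures were taken from OrbMol v2, a neural network potential. Throughout this discussion, the measure is gas-phase electronic energy, from the complex of both partners, except where stated. For the step as drawn, the calculation arrives at a barrier of 34.8 kcal/mol. The blind forecast of 27.0 kcal/mol for the barrier ended up 7.8 kcal/mol too low. The path began from one initial conformer.

The geometry of the saddle point comes next. Here, charges and Wiberg bond orders stem from GFN2-xTB. The optimised structure shows an N8-C2 bond order of 0.44 at the transition state and a C2-Cl6 bond order of 0.47. As for the two partners, the substrate has given up charge at the saddle point, while the chloromethane has taken up charge at the saddle point.

The distances complete the picture. The reactant side has C2-Cl6 at 1.79 Å at the path's reactant end. The saddle point shows C2-Cl6 of length 2.35 Å at the saddle. The guess of 2.45 Å for C2-Cl6 proved 0.10 Å too long. On the nitrogen side, the product has an N8-C2 distance of 1.50 Å in the path's last minimum. The computed saddle point has N8-C2 of length 1.95 Å at the saddle. The guess of 2.00 Å for N8-C2 turned out 0.05 Å too long. The potential was trained to match ωB97M-V with def2-TZVPD.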